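At the reactant end of the path, before any bond has started to change, the two reactants hold every bond as drawn: `C[N:3]=[N+:5]=[N-:2].Fc1cc(F)cc([C:7]#[CH:1])c1>>C[n:3]1[n:5][n:2][c:7](-c2cc(F)cc(F)c2)[cH:1]1`. As drawn, from left to right, this step is a 1,3-dipolar cycloaddition of an azide to an alkyne. The azide is methyl azide, a chain of three nitrogen atoms capped at one end by a methyl group. N3 carries that methyl group and is drawn double-bonded to the central atom N5. N5 bears the formal positive charge and is drawn double-bonded in turn to the terminal atom N2, which bears the formal negative charge and has no substituent. The alkyne is a terminal one, with its triple bond between C1 and C7. C1 carries a hydrogen atom. C7 carries a phenyl ring with two fluorine atoms, both meta to the ring carbon joined to C7, and the two ring positions next to that carbon hold hydrogen atoms.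

Two bonds form in this step: N3-C1 and N2-C7. Each joins a nitrogen atom to a carbon atom, with one at each end of the azide chain and one at each end of the alkyne unit. The drawn pairing puts the methyl-bearing nitrogen on the hydrogen-bearing carbon and the unsubstituted terminal nitrogen on the aryl-bearing carbon. No bond is drawn as breaking: N3 stays joined to N5, N5 to N2, and C1 to C7. In the product these atoms make up a five-membered triazole ring, running N3, N5, N2, C7, C1 and back to N3. The bonds N3-N5, N5-N2 and C1-C7, drawn as multiple bonds in the reactants, are drawn as ring bonds there. The product is drawn neutral, with no formal charges. N3 keeps its methyl group, C1 its hydrogen atom and C7 its difluorophenyl group, and C1 stands in the ring between the two atoms that bear these larger substituents.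

Between the two ends of the path lies a saddle point, where the reacting atoms N3, N5, N2, C7 and C1 form a ring of five atoms. What remains to ask is how far N3-C1 and N2-C7 have come at that point, and where that position stands among steps of the same class. At B3LYP-D3(BJ)/def2-SVP in the gas phase: electronic energies, counted from the complex of the two partners; a bond's progress is the share made of its change in Wiberg bond order between the path's two ends. The step has a barrier of 19.6 kcal/mol and a reaction energy of -71.8 kcal/mol. The saddle point has N3-C1 at 2.14 Å (bond order 0.30) and N2-C7 at 2.28 Å (bond order 0.26). 21%: so far, on the mean, the two forming bonds have come at the saddle point; over 204 steps of the class, computed alike, the median is 22%, and the middle eight tenths run from 21% to 24%: this step lies at the lower edge of that span, within a point of its end. These steps split at their median reaction energy, -66.6 kcal/mol: the more downhill half has its saddle points at a median of 21%, the other half at 22%: within a point of each other: in this class the two halves do not part; this step is of the more downhill half. Its class beside two others computed alike, in the order of their median reaction energies; each gives that median and the median of how far the bonds have come at the saddle points: this step's class, 204 steps: -66.6 kcal/mol, 22%; a six-electron ring closure of a dienylketene to a cyclohexa-2,4-dienone, 176 steps: -29.4 kcal/mol, 26%; a 1,3-silyl shift of an allylsilane, 181 steps: +4.2 kcal/mol, 51%. A next step of this step's class has 2 points to allow for around the class's median: eight of ten or more of its steps keep within that.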